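The bonds to be made can be read off `[CH:7]#[N+:5][NH-:6].C1CC[C:1](=[S:2])C1>>C1CC[C:1]2(C1)[NH:6][N:5]=[CH:7][S:2]2`: C7-S2 and N6-C1. The step drawn here, read from left to right, is a 1,3-dipolar cycloaddition of a nitrile imine to a thiocarbonyl group. Partner A is `[CH:7]#[N+:5][NH-:6]`, which bears N5, N6 and C7, and partner B is `[S:2]=[C:1]1CCCC1`, which bears C1 and S2.

What sits on the reacting atoms? In partner A, N5 carries the formal positive charge and N6 the formal negative one, and N6 and C7 each bear a hydrogen. In partner B, C1 is double-bonded to S2 and belongs to a five-membered carbon ring. No drawn bond breaks outright. S2-C1 drops to a single bond, and C7-N5 is drawn triple on the left and double on the right. The new ring holds C1, N6, N5, C7 and S2.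

A sceptic asks for the shape of the path before anything else. Does anything stand between the reactants and the product? The path runs in one stage.

How long are the new bonds at the saddle point? The optimised structure has lengths of 2.48 Å for C7-S2 and 2.61 Å for N6-C1 at the transition state, with a single imaginary frequency of 236i cm-1. The closed ring has a C7-S2 distance of 1.78 Å at the product end of the path and an N6-C1 distance of 1.48 Å.

How much bond do those distances stand for? The bond orders are of Wiberg's kind, in the IAO basis and the charges are IAO charges, at B3LYP-D3(BJ)/def2-SVP. The saddle point carries a C7-S2 bond order of 0.26 at the transition state and an N6-C1 bond order of 0.18. The two forming bonds have made 21% of their change in bond order on average. How evenly is the work shared between the two contacts? The calculation puts a synchronicity of 0.85 at the transition state on that. And the bonds already in place? The same structure has a C7-N5 bond order of 2.16 at the transition state, an S2-C1 bond order of 1.66 and an N5-N6 bond order of 1.47.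

What happens to the charge on the two atoms that meet in the sulfur contact? For S2 the path has S2 with a charge of -0.12 e at the reactant end of the path and S2 with a charge of -0.07 e at the transition state. For C7 it has C7 with a charge of -0.20 e at the reactant end of the path and C7 with a charge of -0.13 e at the transition state.

Where between reactant and product does the saddle point lie? The transition state is early.

Only now can the height be asked for. How high is the climb? What follows is electronic energy with zero-point energy at ωB97M-V/def2-TZVP on geometries from B3LYP-D3(BJ)/def2-SVP in the gas phase wherever nothing else is named, with each barrier counted from the complex of the two partners. The calculation arrives at a barrier in electronic energy with zero-point energy above the complex of the two partners at ωB97M-V/def2-TZVP//B3LYP-D3(BJ)/def2-SVP in the gas phase that comes to 6.1 kcal/mol.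

What does it cost to bend each partner into shape? The electronic distortion energy of partner B at B3LYP-D3(BJ)/def2-SVP in the gas phase, 1.7 kcal/mol, is smaller than that of partner A, 7.0 kcal/mol. The same saddle point carries an electronic interaction energy of -12.3 kcal/mol between the two distorted partners at the transition state at B3LYP-D3(BJ)/def2-SVP in the gas phase.

One question remains: where does the step end? The path closes with a -54.1 kcal/mol reaction energy in electronic energy with zero-point energy between the minima at the two ends of the path at ωB97M-V/def2-TZVP//B3LYP-D3(BJ)/def2-SVP in the gas phase.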